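Look at the reactant `COc1c[cH:9][cH:5][cH:2][c:7]1[O:6][CH2:8][CH:11]=[CH2:10]` as it is drawn, and start with the groups around the reacting atoms. A benzene ring carries two oxygen substituents on neighbouring carbons. One is a methoxy group. The other is the ether oxygen O6, bonded to the ring carbon C7 and to the methylene carbon C8 of an allyl chain that runs on through C11 to the terminal carbon C10. Next to C7 on the side away from the methoxy group sits C2, which bears a hydrogen, and beyond it come C5 and C9.

What has to happen to reach the product `COC1=C[CH:9]=[CH:5][C@@H:2]([CH2:10][CH:11]=[CH2:8])[C:7]1=[O:6]`? C2-C10 forms and O6-C8 breaks. C7-O6 rises to a double bond, and C8-C11 rises to a double bond. C11-C10 drops to a single bond. The six atoms O6, C7, C2, C10, C11 and C8 make up the ring at the transition state, and its shape is a boat. The bond C5-C9 changes too and lies outside that ring.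

What would you expect from the structures alone? The forecaster reasoned that the benzene ring must give up its cyclic conjugation in this step, and it reasoned that this cost should set the scale of the barrier. It expected the boat shape to cost somewhat more than a chair would. The forecaster thought that the ether bond was weak and polarised and should loosen first, and that the new carbon-carbon bond would form as the allyl fragment swings over. The forecaster pictured a transition state roughly midway along the path. It expected a direct descent to the dienone, with no intermediate on the way.

Now you can walk the path. Two conventions come before any value: barriers are counted from the minimum at the reactant end of the path; unless something else is named they are given in electronic energy, in the gas phase, at B3LYP-D3(BJ)/def2-SVP, and bond orders are Wiberg bond orders in the IAO basis.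

Stop at a point of the path and look at the two bonds that tie the allyl chain to the rest of the molecule: 25% into the stretch of the path in which the bonds change, the electronic energy at B3LYP-D3(BJ)/def2-SVP in the gas phase stands at 28.0 kcal/mol above the minimum at the reactant end of the path; C2-C10 is 2.57 Å long (bond order 0.10), O6-C8 is 1.88 Å long (0.58).

How high is the top? The calculation gives a barrier of 33.8 kcal/mol in electronic energy above the minimum at the reactant end of the path at B3LYP-D3(BJ)/def2-SVP in the gas phase. A single-point energy on the same geometry yields a barrier of 42.7 kcal/mol in electronic energy above the minimum at the reactant end of the path at ωB97M-V/def2-TZVP//B3LYP-D3(BJ)/def2-SVP in the gas phase. On the height, the blind forecast of 35.0 kcal/mol for the barrier in electronic energy above the minimum at the reactant end of the path at B3LYP-D3(BJ)/def2-SVP in the gas phase was 1.2 kcal/mol too high, which counts as a hit.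

Where along the bond changes does that top sit? The blind forecast that the transition state would be central holds: judged by how far the bond changes have come, the transition state is central.

Do the two bonds change one after the other? As for the sequence, the forecast that O6-C8 would change before C2-C10 along the path holds: along the path O6-C8 changes before C2-C10.

Now take a second stop and look at the same two bonds there: 96% into the stretch of the path in which the bonds change, the electronic energy at B3LYP-D3(BJ)/def2-SVP in the gas phase stands at 19.9 kcal/mol above the minimum at the reactant end of the path; C2-C10 is 1.71 Å long (bond order 0.84), O6-C8 is 2.57 Å long (0.03).

Is there any pause between these stops? The blind forecast that the path would run in one stage holds: the path has a single stage.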